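What sits on the reacting atoms? The step is `[O:6]=[CH2:9].N[NH:1][CH2:5][CH3:4]>>[OH:6][CH2:9][CH3:4].N[N:1]=[CH2:5]`. Formaldehyde, `[CH2:9]=[O:6]`, brings C9, which bears two hydrogens and a double bond to O6. Ethylhydrazine, `[CH3:4][CH2:5][NH:1]N`, brings N1, which bears H1, an amino group and the ethyl group, with C5 as the methylene carbon of that group and C4 as its methyl carbon. Neither molecule carries a formal charge.

A carbon-carbon bond forms, a hydrogen-oxygen bond forms, a carbon-carbon bond breaks, a hydrogen-nitrogen bond breaks, a carbon-nitrogen single bond becomes a double bond and a carbon-oxygen double bond becomes a single bond: this step and the other members of its class, steps that start from two molecules, taken from a public data set and computed anew, share this pattern of bonds. The sorting looks at the changing bonds and at which of them share an atom, at nothing beyond in the molecules; the members hold up to 10 non-hydrogen atoms.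

Which bonds change between which atoms? C4-C5 breaks and C9-C4 forms, so the methyl carbon C4 is bound to C9 in place of C5. N1-H1 breaks and O6-H1 forms, so the former H1 is bound to O6 in place of N1. C5-N1 rises to a double bond, and C9-O6 drops to a single bond. At the saddle point the six atoms C9, O6, H1, N1, C5 and C4 form a ring.

What does each reacting atom bear at the end? In ethanol, `[CH3:4][CH2:9][OH:6]`, O6 is the oxygen of a hydroxyl group, C9 is now a methylene carbon and C4 its methyl neighbour. In `[CH2:5]=[N:1]N`, N1 bears the amino group and the double bond to C5, and C5 is a methylene end.

B3LYP-D3(BJ)/def2-SVP for energies, geometries and harmonic frequencies alike, ideal gases at 298.15 K and 1 atm each; in this class two molecules meet at the saddle point, and barriers count from the separated molecules. A Gibbs free energy of activation adds to the electronic barrier the changes in zero-point energy, thermal enthalpy and, times minus the temperature, entropy. +9.2 kcal/mol: that is the correction of this step, whose barrier is 56.9 kcal/mol in electronic energy and 66.1 kcal/mol in free energy. By itself the entropy term is +10.5 kcal/mol: two molecules that moved freely are one unit at the saddle point, and that motion is now vibration. Among 92 steps of this class the correction runs from +9.6 kcal/mol to +12.6 kcal/mol in four cases of five, with +11.3 kcal/mol as its median; the step told here lies under that range. Adding 11.3 kcal/mol to the electronic barrier of each of these steps gave the one in free energy to within 1.7 kcal/mol in at least four cases in five: the margin to keep. Here: 68.2 kcal/mol by the sum, 66.1 kcal/mol by the calculation: 2.1 kcal/mol apart, outside the margin. On the same geometries the more reliable ωB97M-V/def2-TZVP gives this step an electronic barrier of 65.7 kcal/mol.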